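At the reactant end of the path stand two molecules, and no bond joins them. One is the alpha-oxoketene `CCC(=O)[C:1](=[O:4])[CH:9]=[C:5]=[O:8]`, the other the carbonyl compound `C[CH:7]=[O:3]`. The step as drawn is `CCC(=O)[C:1](=[O:4])[CH:9]=[C:5]=[O:8].C[CH:7]=[O:3]>>CCC(=O)[C:1]1=[CH:9][C:5](=[O:8])[O:3][C@H:7](C)[O:4]1`.

As drawn, from left to right, this step is a [4+2] cycloaddition of an alpha-oxoketene with a carbonyl compound to a 1,3-dioxin-4-one.

Read the ketene along its labelled atoms. O4 is double-bonded to C1, C1 is single-bonded to C9, and C9 is double-bonded to C5. C5 carries no hydrogen: its only neighbours are C9 and O8. C1 also bears a propanoyl group, whose carbonyl carries no label and stands the same on both sides of the arrow. In the other molecule, C7 bears a methyl group and one hydrogen and is double-bonded to O3.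

Two bonds must form, O4-C7 and C5-O3. They join the four-atom chain O4, C1, C9, C5 to the pair C7, O3. The product `CCC(=O)[C:1]1=[CH:9][C:5](=[O:8])[O:3][C@H:7](C)[O:4]1` has a six-membered ring with two oxygens in it. Around that ring the drawing shifts further. C1-C9 rises to a double bond. O4-C1 drops to a single bond. C9-C5 drops to a single bond. C7-O3 drops to a single bond. C5 carries O8 as a carbonyl oxygen on both sides of the arrow. C7 ends up bearing O3, O4, the methyl group and its hydrogen.

The structures fix which atoms end up joined. They leave open the energies and the place of the transition state along the path.

For what comes, the level is B3LYP-D3(BJ)/def2-SVP in the gas phase and the energies are given in electronic energy, unless something else is named; a barrier is counted from the complex of the two partners. As to the bonds, the charges are IAO charges and the bond orders are of Wiberg's kind, in the IAO basis.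

The two distances to watch are O4-C7 and C5-O3. 25% into the stretch of the path in which the bonds change, the electronic energy at B3LYP-D3(BJ)/def2-SVP in the gas phase stands at 5.1 kcal/mol above the complex of the two partners; O4-C7 is 2.33 Å long (bond order 0.09), C5-O3 is 2.17 Å long (0.16).

Where does the transition state lie? The transition state comes at 41% of the stretch of the path in which the bonds change.

How high does it stand? The calculation finds a 5.5 kcal/mol barrier in electronic energy above the complex of the two partners at B3LYP-D3(BJ)/def2-SVP in the gas phase. Beside it stands a 9.3 kcal/mol barrier in electronic energy above the complex of the two partners at ωB97M-V/def2-TZVP//B3LYP-D3(BJ)/def2-SVP in the gas phase.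

How far have O4-C7 and C5-O3, taken as a pair, moved at that saddle point? The two forming bonds have made 22% of their change in bond order at the transition state, on average: by that measure (under 40% early, over 60% late) it is early; where it lies on the way, in per cent of the stretch, is another measure. Along the path the bonds change in one stage.

Return now to O4 and C7, and to C5 and O3. 73% into the stretch of the path in which the bonds change, the electronic energy at B3LYP-D3(BJ)/def2-SVP in the gas phase stands at 1.9 kcal/mol below the complex of the two partners; O4-C7 is 1.86 Å long (bond order 0.51), C5-O3 is 1.60 Å long (0.68). The point at 73% of that stretch is not the path's end: its energy stands 20.5 kcal/mol above the minimum at the product end of the path. For the whole step the calculation has a reaction energy of -22.4 kcal/mol in electronic energy between the minima at the two ends of the path at B3LYP-D3(BJ)/def2-SVP in the gas phase.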